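The reactant `[H]/N=[C:9](/N(C)N)[C:1](=[O:7])[NH:2]O` carries two functional groups side by side. C9 is the carbon of an amidine unit: it is doubly bonded to an imine nitrogen that bears a hydrogen, and singly bonded to a nitrogen that carries a methyl group and an amino group. Its remaining bond goes to the carbonyl carbon C1. C1 in turn is doubly bonded to O7 and singly bonded to N2, a nitrogen that carries one hydrogen and a hydroxyl group. The products are carbon monoxide, `[O+:7]#[C-:1]`, and `[H]/N=[C:9](/N(C)N)[NH:2]O`, in which N2 is attached directly to C9. Read off the drawings, C1-C9 breaks, N2-C1 breaks, and N2-C9 forms. The atoms N2, C1 and C9 make up a three-membered ring at the transition state, and O7 lies outside that ring.

A forecaster who saw only the structures reasoned that the loss of two sigma bonds against one new bond should make the rearrangement costly. It reasoned further that the rebuilding of the carbonyl unit into carbon monoxide should add to the barrier. On the sequence, the forecaster judged C1-C9 to be the weakest link and expected it to stretch while N2 leaned toward C9 in a bridged arrangement. The forecaster thought that N2 would finish its transfer only once the carbon-carbon bond was essentially cleaved. The forecaster inferred from this that the saddle point should be late and product-like in the position of the carbonyl fragment. It pictured a path that would run in two stages around one saddle, carbon-carbon cleavage and then the nitrogen handoff with release of carbon monoxide.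

Two conventions are needed for what comes next. For the energies, the level is B3LYP-D3(BJ)/def2-SVP in the gas phase and the energies are given in electronic energy, unless something else is named; a barrier is counted from the minimum at the reactant end of the path. For the bonds, by bond order is meant the Wiberg bond order in the IAO basis, by charge the IAO charge.

The place to begin is the reactant end of the stretch, with attention to the three ring atoms and the distance from N2 to C9: at 2% of the stretch of the path in which the bonds change the electronic energy at B3LYP-D3(BJ)/def2-SVP in the gas phase is 39.2 kcal/mol above the minimum at the reactant end of the path, with N2-C9 at 2.16 Å (bond order 0.05), C1-C9 at 1.63 Å (0.84), N2-C1 at 1.35 Å (1.22).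

How high is the top of the path? The optimised saddle point corresponds to a barrier of 80.9 kcal/mol in electronic energy above the minimum at the reactant end of the path at B3LYP-D3(BJ)/def2-SVP in the gas phase. A single-point energy on the same geometry gives a barrier of 82.4 kcal/mol in electronic energy above the minimum at the reactant end of the path at ωB97M-V/def2-TZVP//B3LYP-D3(BJ)/def2-SVP in the gas phase. On the height, the blind forecast of 44.0 kcal/mol for the barrier in electronic energy above the minimum at the reactant end of the path at B3LYP-D3(BJ)/def2-SVP in the gas phase lies 36.9 kcal/mol under the calculated value.

Where does this saddle point lie? In the calculation, the transition state lies at 44% of the stretch of the path in which the bonds change. The blind forecast that the transition state would be late does not hold: judged by how far the bond changes have come, the transition state is central.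

Beyond the saddle point the thing to look at is how carbon monoxide is still attached to the rest of the molecule, and through which atom: at 75% of the stretch of the path in which the bonds change the electronic energy at B3LYP-D3(BJ)/def2-SVP in the gas phase is 51.4 kcal/mol above the minimum at the reactant end of the path, with N2-C9 at 1.60 Å (bond order 0.85), C1-C9 at 2.46 Å (0.02), N2-C1 at 1.92 Å (0.41).

Do the bonds change one after the other? The midpoints of the individual changes can be stated: C1-C9 is half changed at 34% of the stretch of the path in which the bonds change, and N2-C9 is half changed at 50% of that stretch. For the remaining bond of the ring, N2-C1 is half changed at 60% of that stretch. Regarding the sequence, the blind forecast that C1-C9 would change before N2-C9 along the path has the numbers leaning in its favour: they put C1-C9 ahead, though not by enough on every measure for a firm call.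

As to the profile of the whole path, the forecast that the path would run in two stages does not hold: the path has a single stage.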